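For the step `C[S@@:8](=O)[O:9][CH2:1][C:7]#[C:3]c1ccc(F)cc1>>C[S@@:8](=O)(=[O:9])[C:3](c1ccc(F)cc1)=[C:7]=[CH2:1]`, which bonds change, what sits at the reacting atoms, and where does the step stand in its class? The bond C3-S8 has to be made and the bond C1-O9 has to be broken. As drawn, from left to right, this step is a [2,3] rearrangement of a propargyl sulfinate to an allenyl sulfone.

The reactant `C[S@@:8](=O)[O:9][CH2:1][C:7]#[C:3]c1ccc(F)cc1` is built on a chain of five atoms: S8, O9, C1, C7 and C3. Besides O9, S8 carries a methyl group and a doubly bonded oxygen. O9 is singly bonded to S8 and to C1. C1 is a methylene carbon with two hydrogens, joined by a single bond to C7. C7 and C3 are the two carbons of the alkyne, and C3 carries a para-fluorophenyl ring.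

The product `[CH2:1]=[C:7]=[C:3](c1ccc(F)cc1)[S:8](C)(=O)=[O:9]` is a sulfone: S8 has the methyl group, two doubly bonded oxygens, one of them O9, and C3 as its fourth partner. The neighbours of C3 are S8, the ring and C7, and C1 is a methylene end. The new bond C3-S8 joins the two ends of the chain, and O9 is bonded to S8 alone. O9-S8 rises to a double bond. C7-C1 rises to a double bond. C3-C7, a triple bond in the reactant, drops to a double bond.

All energies are electronic energies in the gas phase; both levels are run on one set of geometries, from B3LYP-D3(BJ)/def2-SVP; each reaction energy is taken between the reactant and the product, each at its lowest located minimum. This step's reaction energy reads -8.8 kcal/mol at M06-2X/def2-TZVP and -11.9 kcal/mol at ωB97M-V/def2-TZVP: a shift of -3.1 kcal/mol. In this class, with 78 steps counted, the same change of level shifts the reaction energy by -3.1 kcal/mol in the median, by -3.6 kcal/mol to -2.5 kcal/mol in eight of ten; among those counted, this step lies inside that span. As to a further step of the class, the estimate of the reaction energy at ωB97M-V/def2-TZVP is the value at M06-2X/def2-TZVP less 3.1 kcal/mol, with a margin of 0.6 kcal/mol (how far that span reaches from its median); such a margin covers the move from one level to the other and says nothing of the error left at the second. Worked on this step, -8.8 kcal/mol less 3.1 kcal/mol makes -11.9 kcal/mol: the value at ωB97M-V/def2-TZVP, to the tenth.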